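What sits at the reacting atoms? The reaction as drawn is `FC(F)(F)O/[CH:9]=[CH:8]/[CH2:6][B:2](F)F>>FC(F)(F)O[C@H:9]([B:2](F)F)[CH:8]=[CH2:6]`. On the left, B2 carries two fluorines and is bonded to C6, a methylene end; C8 stands next to C6, and C9 carries the trifluoromethoxy group through its oxygen. On the right, B2 and that oxygen share C9, and C6 is a terminal methylene. B2-C9 forms and B2-C6 breaks, while C8-C9 drops to a single bond and C6-C8 rises to a double bond. The step drawn here, read from left to right, is a 1,3-borotropic shift of an allylboron compound.

What could be argued from these structures alone? The forecaster reasoned that the empty orbital on boron would overlap with the alkene as the old carbon-boron bond stretched. The two fluorines should donate lone-pair density into that orbital, and that should make boron a weaker acceptor and push the barrier up. The forecaster mistakenly took the trifluoromethoxy group to polarize the alkene toward negative character on C9, though donation from its oxygen puts that character on C8; on that mistaken premise, the group should help boron attach at C9 and lower the barrier somewhat. For the two ends of the step, the forecaster expected the reactant to enjoy conjugation between the oxygen lone pair and its internal alkene. It reasoned that the product would lose that conjugation and would carry a terminal alkene. Some donation from oxygen toward boron might win part of this back, yet the forecaster expected the product to lie above the reactant.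

How high is the climb, and counted from what? Those terms need fixing before any height means anything. Unless something else is named, an energy here is an electronic energy at ωB97M-V/def2-TZVP on geometries from B3LYP-D3(BJ)/def2-SVP in the gas phase, and a barrier is counted from the reactant at its lowest located minimum. On those terms the calculation arrives at a 36.0 kcal/mol barrier in electronic energy above the reactant at its lowest located minimum at ωB97M-V/def2-TZVP//B3LYP-D3(BJ)/def2-SVP in the gas phase. The blind forecast of 22.0 kcal/mol for the barrier in electronic energy above the reactant at its lowest located minimum at ωB97M-V/def2-TZVP//B3LYP-D3(BJ)/def2-SVP in the gas phase lies 14.0 kcal/mol under the calculated value. The minimum at the reactant end of the path is a starting point of its own, and from it the climb comes to a 36.0 kcal/mol barrier in electronic energy above the minimum at the reactant end of the path at ωB97M-V/def2-TZVP//B3LYP-D3(BJ)/def2-SVP in the gas phase.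

Does the height depend on the method? Holding the structures fixed isolates that question. With the saddle point and the minima on both sides kept as optimised at B3LYP-D3(BJ)/def2-SVP, the barrier in electronic energy above the reactant at its lowest located minimum in the gas phase comes to 35.7 kcal/mol at B3LYP-D3(BJ)/def2-SVP, 37.6 kcal/mol at B3LYP/6-31G(d), 34.8 kcal/mol at M06-2X/def2-TZVP, 33.9 kcal/mol at ωB97X-D/def2-SVP and 36.0 kcal/mol at ωB97M-V/def2-TZVP. For the first comparison with the geometry's own level, in electronic energy in the gas phase, the change from B3LYP-D3(BJ)/def2-SVP to B3LYP/6-31G(d)//B3LYP-D3(BJ)/def2-SVP raises the barrier, counted from the reactant at its lowest located minimum, by 1.9 kcal/mol. Next, in electronic energy in the gas phase, the change from B3LYP-D3(BJ)/def2-SVP to M06-2X/def2-TZVP//B3LYP-D3(BJ)/def2-SVP moves the barrier, counted from the reactant at its lowest located minimum, by 0.9 kcal/mol, which counts as about the same. Finally, in electronic energy in the gas phase, the change from B3LYP-D3(BJ)/def2-SVP to ωB97X-D/def2-SVP//B3LYP-D3(BJ)/def2-SVP lowers the barrier, counted from the reactant at its lowest located minimum, by 1.8 kcal/mol.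

What does a surrounding continuum do to the climb? Here, going from the gas phase to a conductor-like polarizable continuum model of acetonitrile at B3LYP-D3(BJ)/def2-SVP, in electronic energy, lowers the barrier, counted from the reactant at its lowest located minimum, by 1.9 kcal/mol. With another model of that medium, going from the gas phase to the SMD (solvation model based on density) continuum model of acetonitrile at B3LYP-D3(BJ)/def2-SVP, in electronic energy, lowers the barrier, counted from the reactant at its lowest located minimum, by 2.0 kcal/mol. Last among these, going from the gas phase to a conductor-like polarizable continuum model of toluene at B3LYP-D3(BJ)/def2-SVP, in electronic energy, lowers the barrier, counted from the reactant at its lowest located minimum, by 1.1 kcal/mol.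

Where does the step lead? The path ends with a 5.4 kcal/mol reaction energy in electronic energy between the minima at the two ends of the path at ωB97M-V/def2-TZVP//B3LYP-D3(BJ)/def2-SVP in the gas phase. The separate molecules show a 5.4 kcal/mol reaction energy in electronic energy between the separate, relaxed molecules of the two sides at ωB97M-V/def2-TZVP//B3LYP-D3(BJ)/def2-SVP in the gas phase. The geometry's own level has a 4.9 kcal/mol reaction energy in electronic energy between the minima at the two ends of the path at B3LYP-D3(BJ)/def2-SVP in the gas phase. On this quantity, the blind forecast of 3.0 kcal/mol for the reaction energy in electronic energy between the separate, relaxed molecules of the two sides at ωB97M-V/def2-TZVP//B3LYP-D3(BJ)/def2-SVP in the gas phase lies 2.4 kcal/mol under the calculated value.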